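The forecaster thought of the ring before anything else.

The step as drawn is `CC(C)(C)[C:7]1=[C:9](C)[CH2:8][O:3][C:4](=O)[CH2:6]1>>CC(C)(C)[C:7]([C:9](C)=[CH2:8])=[CH2:6].O=[C:4]=[O:3]`.

The step drawn here, read from left to right, is a retro-hetero-Diels-Alder loss of carbon dioxide from a 3,6-dihydro-2-pyranone to a diene.

What does the drawing demand? The ring holds six atoms: C7, C9, C8, O3, C4 and C6. C7 bears the tert-butyl group, C9 bears a methyl group, and C4 carries the carbonyl oxygen. The drawn ring double bond joins C7 and C9. C6-C4 breaks and C8-O3 breaks. C6-C7 rises to a double bond, C9-C8 rises to a double bond, and C7-C9 drops to a single bond. O3-C4 rises to a double bond, and O3 and C4 leave with the carbonyl oxygen as carbon dioxide. The product side holds that carbon dioxide and a diene with C7-C9 as its middle bond and methylene ends at C6 and C8. The tert-butyl group stays on C7 and the methyl group stays on C9.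

How hard should the step be? The forecaster reasoned that this should be a hard thermal process because strong single bonds have to break. It expected the gain from the conjugated diene and the linear carbon dioxide to arrive only late. The forecaster thought that the tert-butyl group and the methyl group would give back some energy as the ring opens, but it expected that benefit to stay small because the same groups would twist the diene. The forecaster concluded with one figure for the free-energy barrier.

What should the saddle point look like? The forecaster expected both breaking bonds to be clearly elongated there. It reasoned that C8-O3 should be the weaker of the two and the more polarised. It expected carbonyl character growing at C4 to assist that rupture. The forecaster judged that the transition state should lie roughly midway between the two ends of the path. It guessed a length for each of the two bonds.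

How high is the barrier in the calculation? Unless something else is named, an energy here is a free energy (low modes after Grimme, 1 atm) at PBE0-D3(BJ)/def2-TZVP on geometries from B3LYP-D3(BJ)/def2-SVP in the gas phase, and a barrier is counted from the minimum at the reactant end of the path. The calculation arrives at a 39.7 kcal/mol barrier in free energy (low modes after Grimme, 1 atm) above the minimum at the reactant end of the path at PBE0-D3(BJ)/def2-TZVP//B3LYP-D3(BJ)/def2-SVP in the gas phase. The blind forecast of 38.0 kcal/mol for the barrier in free energy (low modes after Grimme, 1 atm) above the minimum at the reactant end of the path at PBE0-D3(BJ)/def2-TZVP//B3LYP-D3(BJ)/def2-SVP in the gas phase lies 1.7 kcal/mol under the calculated value and counts as a hit. The path as a whole ends with a reaction energy in free energy (low modes after Grimme, 1 atm) between the minima at the two ends of the path at PBE0-D3(BJ)/def2-TZVP//B3LYP-D3(BJ)/def2-SVP in the gas phase that comes to -2.2 kcal/mol.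

What happens to the carbon-carbon bond that breaks? The calculation pairs C6-C4 measuring 1.52 Å at the reactant end of the path with C6-C4 measuring 1.73 Å at the transition state. The forecast of 2.25 Å for C6-C4 is 0.52 Å longer than the calculated value.

And the carbon-oxygen bond? Here the pair is C8-O3 measuring 1.43 Å at the reactant end of the path and C8-O3 measuring 2.23 Å at the transition state. The forecast of 2.10 Å for C8-O3 is 0.13 Å shorter than the calculated value and counts as a hit.

What do the atoms at the breaking carbon-oxygen bond carry? The charges are IAO charges and the bond orders are of Wiberg's kind, in the IAO basis, at B3LYP-D3(BJ)/def2-SVP. For O3 the pair is a charge of -0.33 e on O3 at the reactant end of the path and a charge of -0.44 e on O3 at the transition state. For C8 it is a charge of -0.05 e on C8 at the reactant end of the path and a charge of -0.11 e on C8 at the transition state.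

How far has each bond come? The two breaking bonds carry a bond order of 0.65 for C6-C4 and a bond order of 0.26 for C8-O3. The two ring bonds that end up double in the diene have a bond order of 1.26 for C6-C7 and a bond order of 1.52 for C9-C8. The remaining pair of the set comes with a bond order of 1.51 for O3-C4 and a bond order of 1.34 for C7-C9. C6-C4 stands at 33% of its change in bond order, and C8-O3 stands at 72% of its change in bond order. On average the two breaking bonds stand at 53% of their change in bond order. Along the path C6-C4 lags behind C8-O3, with a synchronicity of 0.62 at the transition state. Along the path the bonds change in one stage.

As for the place of the saddle point on the path, the blind forecast that the transition state would be central holds: the saddle point is central.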